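I start from the drawing. One diene is `CS(=O)(=O)[C:1]([CH:9]=[CH2:6])=[CH2:7]`, and its partner, the dienophile, is `O=C[C:4](F)=[CH2:3]`. C4 carries a fluorine and a formyl group. C3 is a bare methylene end. On the diene, C1 carries the methylsulfonyl group and stands between C7 and C9. C6 is the other end of the diene. The second diene is `C[C:1]([CH:9]=[CH2:6])=[CH2:7]`. It has a methyl group on C1, and nothing else differs.

Now the step itself: `CS(=O)(=O)[C:1]([CH:9]=[CH2:6])=[CH2:7].O=C[C:4](F)=[CH2:3]>>CS(=O)(=O)[C:1]1=[CH:9][CH2:6][CH2:3][C@@:4](F)(C=O)[CH2:7]1`. Two bonds form, C6-C3 and C7-C4, and a six-membered ring closes. C3-C4 drops to a single bond, and so do C1-C7 and C6-C9. C9-C1 rises to a double bond. C1 takes no new bond of its own. The varied group sits next to C7, an atom that does.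

What should the change do? The forecaster reasoned that the formyl group and the fluorine would leave the dienophile poor in electrons. It reasoned that the diene would supply electrons and the barrier should follow how electron-rich the diene was. The forecaster thought a methyl group would be a mild donor. The forecaster thought a methylsulfonyl group would be a strong acceptor and would make the diene a poor partner. The forecaster expected the methyl member to have the lower barrier, and it guessed a size for the gap.

What follows is electronic energy at ωB97M-V/def2-TZVP on geometries from B3LYP-D3(BJ)/def2-SVP in the gas phase, with each barrier counted from the separated molecules, wherever nothing else is named. Each member's transition state is the exo one; the endo paths are not compared here. On the barriers: the blind forecast that the methyl member would have the lower barrier does not hold: the barrier in electronic energy above the separated molecules at ωB97M-V/def2-TZVP//B3LYP-D3(BJ)/def2-SVP in the gas phase for the methyl member, 18.1 kcal/mol, is higher than that for the methylsulfonyl member, 15.6 kcal/mol. The blind forecast of 3.0 kcal/mol for the gap by which the methyl member would lie below the other, both barriers taken in electronic energy above the separated molecules at ωB97M-V/def2-TZVP//B3LYP-D3(BJ)/def2-SVP in the gas phase, came out 5.5 kcal/mol too large. Set side by side, the barrier in electronic energy above the separated molecules at ωB97M-V/def2-TZVP//B3LYP-D3(BJ)/def2-SVP in the gas phase of the methylsulfonyl member lies 2.5 kcal/mol below that of the methyl member.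

Now I go to the transition states. The varied group stands on C1, and C1 is joined to C7. The bond I ask about next is C7-C4, and I hold it against C6-C3. Charges are IAO charges and bond orders are Wiberg bond orders in the IAO basis, at B3LYP-D3(BJ)/def2-SVP. I begin with the methylsulfonyl member: at the transition state of the methylsulfonyl member, C7-C4 is less advanced than C6-C3. Now the methyl member: at the transition state of the methyl member, C7-C4 is less advanced than C6-C3.

I set the two members beside each other. The two members are about the same in the share of its change in bond order that C6-C3 has made, the share of its change in bond order that C7-C4 has made, the charge on C6, the charge on C3 and the charge on C4, all at the transition state. That leaves C7, the atom next to the varied group. The calculation has C7 with a charge of -0.25 e at the transition state of the methylsulfonyl member, and beside it stands C7 with a charge of -0.27 e at the transition state of the methyl member.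

Where on the path do these saddle points stand? The transition state is early in both members. And where does the step end? The reaction energy in electronic energy between the separate, relaxed molecules of the two sides at ωB97M-V/def2-TZVP//B3LYP-D3(BJ)/def2-SVP in the gas phase for the methyl member, -50.1 kcal/mol, is higher than that for the methylsulfonyl member, -52.6 kcal/mol. One last pair of barriers remains: the barrier in electronic energy above the separated molecules at B3LYP-D3(BJ)/def2-SVP in the gas phase for the methylsulfonyl member, 8.3 kcal/mol, is lower than that for the methyl member, 10.4 kcal/mol.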